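At what point of its path does the saddle point of the step `CC(C)(C)[C:7]1=[C:9](C)[CH2:5][N:4]=[N:2][CH2:8]1>>CC(C)(C)[C:7]([C:9](C)=[CH2:5])=[CH2:8].[N:2]#[N:4]` lie, how does that go with the reaction energy, and where does this step stand among its class?

A tert-butyl group sits on C7 and a methyl group on C9, and these two carbons are joined by the double bond C7-C9 of the reactant `C[C:9]1=[C:7](C(C)(C)C)[CH2:8][N:2]=[N:4][CH2:5]1`. The other four atoms of the ring bear no carbon group: C5 and C8 are methylene carbons with two hydrogens each, and N2 and N4, joined by the double bond N4-N2, carry neither hydrogen nor substituent. Read round the ring, the atoms run C7, C9, C5, N4, N2, C8 and back to C7, a ring of six atoms. C8 is bonded to C7, so the tert-butyl group stands on the neighbour of C8. C5 is bonded to C9, so the methyl group stands on the neighbour of C5. The two sides of the ring differ as drawn: C8-N2 lies beside the carbon with the tert-butyl group, and C5-N4 beside the carbon with the methyl group. The products are `C=C(C)C(=C)C(C)(C)C` and `N#N`.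

The step drawn here, read from left to right, is a retro-Diels-Alder loss of dinitrogen from a 3,6-dihydropyridazine to a diene.

Two bonds break, C8-N2 and C5-N4, and each of them joins a methylene carbon to a nitrogen. N4-N2 rises to a triple bond, and the two nitrogens leave the ring as the molecule of dinitrogen, with no carbon attached. The four remaining ring carbons stay joined as a chain, C8, C7, C9, C5. C8-C7 rises to a double bond, C9-C5 rises to a double bond, and C7-C9 drops to a single bond. In the diene, C7 still carries the tert-butyl group and C9 still carries the methyl group, while C8 and C5 are the two methylene ends, each still with its two hydrogens. No hydrogen moves, and the bonds to the tert-butyl and methyl groups stay as drawn. Six bonds change, all of them among the six ring atoms, and one molecule gives two.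

A bond's progress is the share made of its change in Wiberg bond order from end to end of the path; the energies, electronic, in the gas phase, at B3LYP-D3(BJ)/def2-SVP, count from the minimum at the reactant end of the path. 12.4 kcal/mol up to the saddle point, -32.5 kcal/mol from end to end of the path. The saddle point has C8-N2 at 1.84 Å (bond order 0.58) and C5-N4 at 1.85 Å (bond order 0.57). The 274 steps of its class, computed alike, have a median of 38% for how far the two breaking bonds have come at the saddle point, and eight of ten lie between 35% and 41%; here it is 41% on the mean: this step lies at the upper edge of that span. Of these steps the half with a reaction energy of -31.5 kcal/mol or under has its saddle points at a median of 38%, the other half at 39%: in this class the two halves do not part clearly; this step is of the more downhill half. Its class beside two others computed alike, in the order of their median reaction energies; each gives that median and the median of how far the bonds have come at the saddle points: this step's class, 274 steps: -31.5 kcal/mol, 38%; a transfer of two hydrogens from an amine borane to a carbonyl group, 97 steps: -15.3 kcal/mol, 38%; a [1,5]-sigmatropic shift of a silyl group around a cyclopentadiene ring, 152 steps: +1.4 kcal/mol, 51%.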